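Each molecule on the left of `C[CH:4]=[C:9]=O.COC=[C:1]=[O:6]>>CO/C=[C:1]1\[C@H:4](C)[C:9](=O)[O:6]1` is a ketene with a single group on its terminal carbon. In `C[CH:4]=[C:9]=O` a methyl group and a hydrogen sit on the terminal carbon C4, which stands next to the central carbon C9. In `COC=[C:1]=[O:6]` a methoxy group and a hydrogen sit on the unlabelled terminal carbon, which stands next to the central carbon C1. As drawn, from left to right, this step is a [2+2] cycloaddition of two ketenes to a 4-alkylidene beta-lactone (the diketene type). The two ketenes take part through different bonds of their cumulated systems. In `C[CH:4]=[C:9]=O` the reacting atoms are the two carbons of the C4-C9 double bond, and the unlabelled oxygen on C9 keeps its double bond to that carbon. In `COC=[C:1]=[O:6]` the reacting atoms are C1 and O6, the two ends of the carbon-oxygen double bond, and the carbon with the methoxy group stays doubly bonded to C1. Two bonds form between the molecules. C4-C1 forms between the methyl-bearing terminal carbon of one ketene and the central carbon of the other. C9-O6 forms between the central carbon of the methyl-bearing ketene and the oxygen of the methoxy-bearing one. C4-C9 drops to a single bond, and C1-O6 drops to a single bond. Every atom of both molecules ends up in the one product, `CO/C=[C:1]1/[O:6][C:9](=O)[C@H:4]1C`. Its new four-membered ring runs from C1 through C4, C9 and O6 back to C1. C4 now bears its methyl group and hydrogen as a stereocentre, C9 bears the carbonyl oxygen outside the ring, and C1 bears the double bond outside the ring to the carbon with the methoxy group.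
Both barriers count from the separated molecules, at B3LYP-D3(BJ)/def2-SVP in the gas phase, with geometries and harmonic frequencies of that level; in this class two molecules meet at the saddle point. Added here is the change in zero-point energy, the energy that a molecule's vibrations keep even at absolute zero. 10.6 kcal/mol in electronic energy, 12.3 kcal/mol with zero-point energy: a correction of +1.7 kcal/mol. In the 272 reactions counted for this class the median correction is +1.3 kcal/mol, four in five from +0.8 kcal/mol to +1.9 kcal/mol. What to try on a further reaction of the class: add 1.3 kcal/mol, allow a margin of 0.6 kcal/mol; at least four cases in five stayed inside that. Here: 11.9 kcal/mol by the sum, 12.3 kcal/mol by the calculation: 0.4 kcal/mol apart, inside the margin.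

How often such an estimate holds was counted on some computed cases of the class; for further cases it may hold less often.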